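`CC[C:9]#[N+:6][CH2-:4].CC(C)[C:1]#[CH:8]>>CC[C:9]1=[N:6][CH2:4][CH:8]=[C:1]1C(C)C`

`CC[C:9]#[N+:6][CH2-:4].c1csc([C:1]#[CH:8])c1>>CC[C:9]1=[N:6][CH2:4][CH:8]=[C:1]1c1cccs1`

The two reactions drawn here belong to one class: read from left to right, each is a 1,3-dipolar cycloaddition of a nitrile ylide to an alkyne.

The ylide stays the same in both reactions, and so does the way the ring is built. This ylide is a chain of three reacting atoms: C9 carries an ethyl group, N6 carries the positive charge, and the methylene end, C4, carries the negative charge. The partner in each case is a terminal alkyne, with a hydrogen on C8 and a substituent on C1. Two bonds form, C9-C1 and C4-C8, and no bond breaks as drawn. C1-C8 is a triple bond in the alkyne and a double bond in the product.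

The one group that changes sits directly on C1, an atom that gains a bond. In the isopropyl member, C1 bears a branched, saturated isopropyl group, attached through its central carbon. In the 2-thienyl member, C1 bears a five-membered sulfur ring, attached through the ring carbon next to sulfur.

Each product has a new five-membered ring made of C9, N6, C4, C8 and C1. Within that ring, C9 is double-bonded to N6 and keeps its ethyl group, while C4 is a methylene between N6 and C8. The varied group stays on C1.

No lower barrier is named where the two lie within 1.0 kcal/mol; one set of geometries, from B3LYP-D3(BJ)/def2-SVP, serves both levels; both members' barriers are counted from the separated molecules; electronic energy and the gas phase apply to every barrier here.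

The barriers at M06-2X/def2-TZVP are 8.8 kcal/mol for the isopropyl member and 7.5 kcal/mol for the 2-thienyl member: the two lie 1.3 kcal/mol apart, and the 2-thienyl member has the lower barrier.

At ωB97M-V/def2-TZVP the calculation gives 8.2 kcal/mol for the isopropyl member and 7.0 kcal/mol for the 2-thienyl member: the 2-thienyl member has the lower barrier, by 1.2 kcal/mol.

The barriers move by -0.6 kcal/mol for the isopropyl member and by -0.5 kcal/mol for the 2-thienyl member between M06-2X/def2-TZVP and ωB97M-V/def2-TZVP; the gap, the 2-thienyl member's barrier less the isopropyl member's, goes from -1.3 kcal/mol to -1.2 kcal/mol: a move of 0.1 kcal/mol.

For the 218 pairs counted in this class, which 239 reactions make up, the median size of a barrier's move is 0.4 kcal/mol, that of a gap's move 0.2 kcal/mol; 0.3 kcal/mol or less is the move of eight gaps in ten; 131 of the pairs have a gap that is called at M06-2X/def2-TZVP: at ωB97M-V/def2-TZVP the order is kept in 126 of these, turned round in none and too close to call in 5; this pair is among those counted.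

With a further pair of the class in view, the gap at ωB97M-V/def2-TZVP is usually found within 0.3 kcal/mol of the gap at M06-2X/def2-TZVP; a barrier by itself moves by 0.4 kcal/mol in the median, at least twice as far as a gap (0.2 kcal/mol); these numbers are on the change of level alone, not on how true either level is.

The gap of this pair moves by 0.1 kcal/mol, which lies within the 0.3 kcal/mol that covers eight cases of ten; the pair's order holds: the 2-thienyl member has the lower barrier at M06-2X/def2-TZVP and at ωB97M-V/def2-TZVP.

How often such an estimate holds was counted on some computed cases of the class; for further cases it may hold less often.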